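`CCC[C@@:3]1(C)[CH2:5][C:1](=O)[O:2]1>>CCC[C:3](C)=[CH2:5].O=[C:1]=[O:2]`

`C[C@@:3]1(c2cccc(Cl)c2)[CH2:5][C:1](=O)[O:2]1>>C[C:3](c1cccc(Cl)c1)=[CH2:5].O=[C:1]=[O:2]`

Taken from left to right as drawn, the one reaction is a loss of carbon dioxide from a beta-lactone ([2+2] cycloreversion to an alkene) and so is the other.

The single change between the two structures is the group on C3: a propyl group in the propyl member, a 3-chlorophenyl group in the 3-chlorophenyl member. On the left-hand side of each reaction stands one molecule with a four-membered ring. Its ring atoms are C1, O2, C3 and C5, and C1 is the carbonyl carbon. On the right-hand side stand two molecules: carbon dioxide, which holds C1 and O2, and an alkene, which holds C3 and C5. In both members C5-C1 breaks and C3-O2 breaks. C5-C3 rises to a double bond, and O2-C1 rises to a double bond. The changed group stands directly on C3, an atom whose bonds change, on both sides: on the left-hand side C3 is the ring carbon bonded to O2 and C5, on the right-hand side the alkene carbon doubly bonded to C5. In the propyl member a chain of three carbons is bonded to C3. In the 3-chlorophenyl member a benzene ring is bonded to C3 through one ring carbon, and the chlorine stands further off, meta to that carbon.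

For both members the reaction energy is taken between the separate, relaxed molecules of the two sides, right-hand side less left-hand side; which member has the lower, that is the more negative, reaction energy is said only for differences above 1.0 kcal/mol; the four reaction energies are electronic energies, computed for the gas phase; at neither level is a structure relaxed again: reactants and products stand as optimised at B3LYP-D3(BJ)/def2-SVP. At B3LYP/def2-SVP, -9.3 kcal/mol is computed as the reaction energy of the propyl member, -12.6 kcal/mol as that of the 3-chlorophenyl member; the 3-chlorophenyl member's reaction energy is the lower of the two, by 3.3 kcal/mol. Taken at B3LYP-D3(BJ)/def2-SVP, the reaction energy is -6.1 kcal/mol in the propyl member's case and -8.6 kcal/mol in the 3-chlorophenyl member's: a difference of 2.5 kcal/mol, and the 3-chlorophenyl member lies lower. Run the 3-chlorophenyl member's reaction forwards and the propyl member's backwards, on paper: the energy of that exchange is the 3-chlorophenyl member's reaction energy less the propyl member's. The propyl member's reaction energy shifts by +3.2 kcal/mol between B3LYP/def2-SVP and B3LYP-D3(BJ)/def2-SVP; the 3-chlorophenyl member's shifts by +4.0 kcal/mol; that takes the difference from -3.3 kcal/mol to -2.5 kcal/mol: a change of 0.8 kcal/mol. Within the class (196 counted pairs from 106 reactions), the median shift of a reaction energy is 4.1 kcal/mol in size, the median change of a difference 0.2 kcal/mol; eight in ten differences change by 0.6 kcal/mol or less; ranking is possible at B3LYP/def2-SVP for 140 pairs: at B3LYP-D3(BJ)/def2-SVP the ranking comes out the same in 138, opposite in none, too close to call in 2; this pair was itself counted. If a further pair from the class is to be judged, no correction is applied: the difference at B3LYP/def2-SVP is taken over at B3LYP-D3(BJ)/def2-SVP, and eight times out of ten that misses by 0.6 kcal/mol or less; the lower member stays the lower in 138 of 140 pairs that can be ranked; the 0.2 kcal/mol of a difference compares with 4.1 kcal/mol for a reaction energy on its own: at least double; the accuracy of either level is not what these counts test. This pair's own difference changes by 0.8 kcal/mol between the two settings, outside the rule's 0.6 kcal/mol; and the 3-chlorophenyl member keeps the lower reaction energy from B3LYP/def2-SVP to B3LYP-D3(BJ)/def2-SVP.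

How often such an estimate holds was counted on some computed cases of the class; for further cases it may hold less often.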